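In `C[n:2]1[n:9][n:8][c:4](-c2ccccc2-c2ccc(Br)cc2)[n:1]1>>C[N-:2][N+:1]#[C:4]c1ccccc1-c1ccc(Br)cc1.[N:9]#[N:8]`, the bonds to be broken are C4-N8 and N2-N9, and no bond has to be made between atoms that were apart. The reactant is a single molecule with a five-membered ring of four nitrogen atoms and one carbon atom. In that ring N2 is joined to N1 and N9, N9 to N8, N8 to C4, and C4 to N1. N2 carries a methyl group, while N1, N8 and N9 carry no group at all. C4, the one ring carbon, carries a phenyl ring. The ortho position of that phenyl ring, next to the carbon attached to C4, bears a para-bromophenyl group. With the two ring bonds gone, the ring opens and N9 and N8 leave as dinitrogen, the second product, joined by a triple bond. The other product is an open chain of C4, N1 and N2: C4 and N1 are now joined by a triple bond, N1 bears a formal positive charge, and N2 bears a formal negative charge.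

This reaction's class has a card (the numbers of one class's reactions, counted together), which rests on 35 reactions of our own computing; each is, as drawn, a loss of dinitrogen from a 2-substituted tetrazole to a nitrile imine; these reactions all start from a 2-methyl-5-phenyltetrazole with a group in the ortho position. A barrier counts from the minimum at the reactant end of the path; all energies are electronic, at ωB97M-V/def2-TZVP//B3LYP-D3(BJ)/def2-SVP in the gas phase. Half of the card's barriers lie under 50.4 kcal/mol, half over it; the middle eight tenths reach from 49.3 kcal/mol to 51.1 kcal/mol. The card's test on itself: each member is left out in turn and given the median of the others; the mean absolute error is 0.6 kcal/mol, and 100% of the estimates lie within two kcal/mol. For this reaction, left out of the count, the card says 50.4 kcal/mol. The calculation on this reaction itself puts the barrier at 50.5 kcal/mol. That lies inside the span of the card's middle eight tenths. The estimate stands 0.1 kcal/mol too low, which is smaller than the 0.6 kcal/mol that the card errs by on the mean. At the saddle point, C4-N8 spans 1.79 Å to 1.83 Å over the card's middle eight tenths, is estimated at 1.81 Å and calculated at 1.81 Å; N2-N9 spans 2.10 Å to 2.16 Å over the card's middle eight tenths, is estimated at 2.13 Å and calculated at 2.13 Å.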